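The forecaster could see the drawn structures, the four bonds that change, and the method to be used; it could see no energy, no length and no charge from the calculation. The starting material is `CN[N:3](O)C[CH2:7][O:8]N`, a chain in which N3 bears a hydroxyl group and a methylamino group, and C7 bears the aminooxy group through O8. Between N3 and C7 lies one methylene carbon. The products are `CN[N@+]1(O)[CH-]C1` and `NO`. Written with labels, the step is `CN[N:3](O)C[CH2:7][O:8]N>>CN[N@@+:3]1(O)C[CH-:7]1.N[OH:8]`. As drawn, C7-H7 breaks and C7-O8 breaks, while O8-H7 forms and C7-N3 forms. The first product is a three-membered ring with a formal positive charge on nitrogen and a formal negative charge on the ring carbon next to it.

The forecaster reasoned that the hydrogen has to move from a carbon to the oxygen attached to that same carbon, and it thought this a poor arrangement for passing a hydrogen across. It argued that the aminooxy oxygen should be a weak base and that the carbon-oxygen bond should be costly to break. To the forecaster the hydroxyl and amino groups on the ring-closing nitrogen would weaken its lone pair as a nucleophile, which it thought would add to the cost of closing the ring. From all this it expected a barrier above what ordinary organic steps show. The forecaster judged that the charge-separated ring product would lie high in energy, so it expected a late transition state. On the same line of thought the new carbon-nitrogen bond should be partly made but still stretched against a ring bond, and the new oxygen-hydrogen bond was expected to be close to its final length.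

Now to the computed geometry, starting with the ring closure. The optimised saddle point has C7-N3 at 2.00 Å at the transition state, against C7-N3 at 1.49 Å at the product end of the path. For this distance, the blind forecast of 1.95 Å for C7-N3 at the transition state is 0.05 Å shorter than the calculated value and counts as a hit. The hydrogen on its way to oxygen comes next: the calculation places O8-H7 at 1.18 Å, and the finished hydroxylamine has O8-H7 at 1.04 Å at the product end of the path. The blind forecast of 1.15 Å for O8-H7 at the transition state is 0.03 Å shorter than the calculated value and counts as a hit. The two bonds that C7 gives up are found with C7-H7 at 1.30 Å and C7-O8 at 2.25 Å; they began as C7-H7 at 1.11 Å at the reactant end of the path and C7-O8 at 1.42 Å.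

What does this climb cost? A word on conventions: the level is ωB97M-V/def2-TZVP//B3LYP-D3(BJ)/def2-SVP in the gas phase and the energies are given in electronic energy, unless something else is named; a barrier is counted from the minimum at the reactant end of the path. The end point of the path lies at a 59.7 kcal/mol reaction energy in electronic energy between the minima at the two ends of the path at ωB97M-V/def2-TZVP//B3LYP-D3(BJ)/def2-SVP in the gas phase. The saddle point stands on a barrier in electronic energy above the minimum at the reactant end of the path at ωB97M-V/def2-TZVP//B3LYP-D3(BJ)/def2-SVP in the gas phase that comes to 95.4 kcal/mol. Set against that figure, the blind forecast of 68.0 kcal/mol for the barrier in electronic energy above the minimum at the reactant end of the path at ωB97M-V/def2-TZVP//B3LYP-D3(BJ)/def2-SVP in the gas phase lies 27.4 kcal/mol under the calculated value.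

The remaining question is how far the bonds have come at the top. Here bond orders are Wiberg bond orders in the IAO basis and charges are IAO charges, at B3LYP-D3(BJ)/def2-SVP. In the calculation C7-N3 stands at 35% of its change in bond order at the transition state, whereas O8-H7 stands at 64% of its change in bond order. For the two breaking bonds, C7-H7 stands at 64% of its change in bond order and C7-O8 stands at 65% of its change in bond order. Over the whole set, the four forming and breaking bonds have made 57% of their change in bond order on average. On where the saddle point sits along the path, the blind forecast that the transition state would be late does not hold: the transition state is central.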